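`COC(OC)[CH2:2][C:9](=O)[CH:1]=[N+:8]=[N-:6]`

C2-C1, C2-C9 and C1-N8 are the bonds at stake in `COC(OC)[CH2:2][C:9](=O)[CH:1]=[N+:8]=[N-:6]>>COC(OC)[CH2:2][CH:1]=[C:9]=O.[N:8]#[N:6]`. The step drawn here, read from left to right, is a Wolff rearrangement.

What is the reactant? It is a diazo ketone. The carbonyl carbon C9 carries its oxygen and stands between C1 and the methylene carbon C2. C1 bears one hydrogen and the diazo group, with N8 attached to C1 and N6 at the end; N8 has a formal positive charge and N6 a formal negative charge. C2 bears two hydrogens and is attached to an acetal carbon with two methoxy groups.

Which group shifts, and where to? The whole chain on C2 shifts from C9 to the neighbouring carbon C1: C2-C9 breaks and C2-C1 forms. C1-N8 breaks in the same step, and N8 and N6 depart as dinitrogen.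

What is new in the products? C9-C1 rises to a double bond, which makes the organic product a ketene: C9 now bears only C1 and its oxygen, and C1 bears C2 and one hydrogen. N8 and N6 are joined by a triple bond.

Gas phase, electronic energies, barriers from the reactant at its lowest located minimum; the geometries come from B3LYP-D3(BJ)/def2-SVP.

36.4 kcal/mol at M06-2X/def2-TZVP, 32.3 kcal/mol at ωB97M-V/def2-TZVP: this step's barrier moves by -4.1 kcal/mol between the two.

For that change the class's median is -4.0 kcal/mol over 107 steps computed alike; eight of ten lie between -4.3 kcal/mol and -3.7 kcal/mol; this step lies inside that span.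

Add the class's median to a barrier at M06-2X/def2-TZVP: in eight of ten or more of these steps the sum lay within 0.3 kcal/mol of the barrier at ωB97M-V/def2-TZVP; on a next step of the class allow for as much.

If nothing is added, this step's barrier at M06-2X/def2-TZVP is 4.1 kcal/mol off the one at ωB97M-V/def2-TZVP; adding the median gives 32.4 kcal/mol and leaves 0.1 kcal/mol: within the allowance.

The 107 steps counted include this step.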